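The diene `CC[C:8]1=[CH:4][CH:7]=[CH:3]C1` is a ring of five atoms. An ethyl group stands on C8, one end of the diene, and the other end, C3, bears a hydrogen. A methylene group joins C3 to C8 and closes the ring. C4 and C7 lie between the two ends, and each bears a hydrogen. The alkene `N#C/[CH:2]=[CH:1]\C#N` has one cyano group on C1 and one on C2, drawn cis to each other, and a hydrogen on each of these two carbons. The labelled reaction is `CC[C:8]1=[CH:4][CH:7]=[CH:3]C1.N#C/[CH:2]=[CH:1]\C#N>>CC[C@@:8]12C[C@@H:3]([CH:7]=[CH:4]1)[C@H:1](C#N)[C@@H:2]2C#N`. Two bonds form, C8-C2 and C3-C1. C4-C7 rises to a double bond, while C8-C4, C7-C3 and C2-C1 each drop to a single bond.

Both paths make and break these same bonds. They go by different names, exo and endo. The exo path gives `CC[C@]12C=C[C@H](C1)[C@H](C#N)[C@@H]2C#N` and the endo path gives `CC[C@@]12C=C[C@@H](C1)[C@H](C#N)[C@@H]2C#N`.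

The forecaster reasoned that the two paths would differ only in where the cyano groups stand. On the endo path the cyano groups should lie beneath the diene and mix with its back end. On the exo path only the hydrogens on C1 and C2 should face the diene. The ethyl group on C8 was expected to shift both barriers about equally. The forecaster judged that the contact of the cyano groups with the diene would outweigh the slight price of tucking them under the ring. The forecaster expected that the endo path would have the lower barrier.

Unless something else is named, an energy here is an electronic energy at ωB97M-V/def2-TZVP on geometries from B3LYP-D3(BJ)/def2-SVP in the gas phase, and a barrier is counted from the separated molecules. The blind forecast that the endo path would have the lower barrier does not hold: the barrier in electronic energy above the separated molecules at ωB97M-V/def2-TZVP//B3LYP-D3(BJ)/def2-SVP in the gas phase on the exo path, 8.9 kcal/mol, and that on the endo path, 8.8 kcal/mol, are about the same.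

The two barriers can also be set against each other directly. The barrier in electronic energy above the separated molecules at ωB97M-V/def2-TZVP//B3LYP-D3(BJ)/def2-SVP in the gas phase of the endo path and that of the exo path lie 0.1 kcal/mol apart, which counts as about the same. The endo path and the exo path lie too close to name a winner.

Next come the two saddle points. The charges are IAO charges and the bond orders are of Wiberg's kind, in the IAO basis, at B3LYP-D3(BJ)/def2-SVP. On each path the six reacting atoms, in ring order, are C8, C4, C7, C3, C1 and C2. For the two new bonds, at the endo transition state, C3-C1 and C8-C2 are about equally far along. As for the place of the saddle point on the path, the transition state is early in both paths. Set side by side, the two paths are about the same in the share of its change in bond order that C8-C2 has made, the share of its change in bond order that C3-C1 has made, the charge on C8, the charge on C3, the charge on C2 and the charge on C1, all at the transition state.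

A second pair of barriers completes the comparison of the saddle points. The barrier in electronic energy above the separated molecules at B3LYP-D3(BJ)/def2-SVP in the gas phase on the exo path, 4.2 kcal/mol, and that on the endo path, 4.4 kcal/mol, are about the same.

What remains is the pair of products. As drawn, they differ in the configuration at C8 and C3, and C1 and C2 are drawn alike. The reaction energy in electronic energy between the separate, relaxed molecules of the two sides at ωB97M-V/def2-TZVP//B3LYP-D3(BJ)/def2-SVP in the gas phase on the exo path, -33.0 kcal/mol, and that on the endo path, -33.3 kcal/mol, are about the same.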